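Bonds to break in `COC(=O)[c:7]1[n:8][n:5][n:2](-c2ccc(Cl)cc2)[n:9]1>>COC(=O)[C:7]#[N+:9][N-:2]c1ccc(Cl)cc1.[N:8]#[N:5]`: C7-N8 and N2-N5. The step drawn here, read from left to right, is a loss of dinitrogen from a 2-substituted tetrazole to a nitrile imine.

The reactant has a five-membered ring of one carbon and four nitrogens, running C7, N8, N5, N2, N9 and back to C7, drawn aromatic and neutral. Outside the ring, C7 carries the methyl ester group, joined through its carbonyl carbon. N2 carries the para-chlorophenyl group, joined through an aryl carbon; N8, N5 and N9 carry nothing outside the ring. Now the neighbours: C7 has N8 and N9 as its ring partners, and N2 has N5 and N9. N9 is the ring atom between C7 and N2, and it stays in the organic product. Cutting C7-N8 and N2-N5 takes the adjacent pair N8 and N5 out of the ring as one unit. That unit is dinitrogen, a neutral molecule with N5-N8 as a triple bond. The other product is an open chain: ester carbonyl carbon, C7, N9, N2, aryl ring. C7-N9 is a triple bond in this chain. N9 bears a formal positive charge and N2 a formal negative charge, on neighbouring atoms, and the chain as a whole is neutral.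

Barriers are heights above the reactant at its lowest located minimum; one level serves throughout, B3LYP-D3(BJ)/def2-SVP, and the energies are electronic; every structure stays as optimised in the gas phase; a solvent model changes the energy alone. This step has a barrier of 35.2 kcal/mol in the gas phase and one of 36.9 kcal/mol in a conductor-like polarizable continuum model of toluene; the shift with the change of medium is +1.7 kcal/mol. Looking at all 274 counted steps of this class, the same change of medium shifts the barrier by +1.7 kcal/mol in the median, and by +0.6 kcal/mol to +2.0 kcal/mol in eight of ten; this step belongs to those counted and lies within that span. If a further step of this class is in question, the class's rule gives that step's barrier in the conductor-like model of toluene as the one in the gas phase plus 1.7 kcal/mol; the margin that goes with the estimate is 1.1 kcal/mol, the farthest that the span runs from its median; no error of a continuum model is in that margin, only the spread of the shift; at 1.1 kcal/mol the margin is over half of the median's 1.7 kcal/mol: the rule says which way the barrier shifts rather than how far. For the step at hand, 35.2 kcal/mol plus 1.7 kcal/mol gives 36.9 kcal/mol, the very value computed in the conductor-like model of toluene, to the tenth; the barrier in the gas phase, left as it is, lies 1.7 kcal/mol from the value computed in the conductor-like model of toluene.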